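Notes to self on this cycloaddition fork. Start with what is drawn. The nitrile ylide is `[CH:7]#[N+:1][CH2-:2]`: C7 carries one hydrogen and a triple bond to N1, N1 carries the formal plus charge, and C2 is a methylene end with the formal minus charge. Neither end bears a substituent. The alkene is `N#CC[CH:4]=[CH2:9]`: C9 is a bare terminal carbon, while C4 carries one hydrogen and a methylene bearing the cyano group. That cyano group stands one carbon away from the double bond, so it is not conjugated with it.

Each end of the ylide can reach either alkene carbon, so there are two ways to join them. Path 2 is `[CH:7]#[N+:1][CH2-:2].N#CC[CH:4]=[CH2:9]>>N#CC[C@H:4]1[CH:7]=[N:1][CH2:2][CH2:9]1`: C7-C4 forms and C2-C9 forms. Path 1 is `[CH:7]#[N+:1][CH2-:2].N#CC[CH:4]=[CH2:9]>>N#CC[C@@H:4]1[CH2:2][N:1]=[CH:7][CH2:9]1`: C7-C9 forms and C2-C4 forms. On either path C4-C9 drops to a single bond and C7-N1 drops to a double bond. The products are `N#CC[C@H:4]1[CH:7]=[N:1][CH2:2][CH2:9]1` and `N#CC[C@H:4]1[CH2:9][CH:7]=[N:1][CH2:2]1`, each a five-membered ring with an imine in it. In the path 2 product the carbon bearing the side chain is bonded to the imine carbon C7; in the path 1 product it is bonded to the methylene C2.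

The forecaster reasoned that C2 would be the nucleophilic end of the ylide and C7 its electrophilic end, which is probably mistaken: in a simple nitrile ylide the nucleophilic end is usually the nitrile carbon, here C7. The forecaster argued that the alkene would be only slightly electron-poor through the inductive pull of the side chain. It thought that C9 would be the electron-poorer carbon and C4 the electron-richer one. On those premises, the forecaster judged that joining C2 to C9 and C7 to C4 would be the good pairing. It reasoned that the substituent would also get the slender imine carbon as its neighbour there. The forecaster reasoned that path 1 would reverse the pairing and set the ends against their supposed polarity. The forecaster expected that path 2 would have the lower barrier.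

The level is ωB97M-V/def2-TZVP//B3LYP-D3(BJ)/def2-SVP in the gas phase, the energies are given in electronic energy and a barrier is counted from the separated molecules, unless something else is named. On the two barriers, the blind forecast that path 2 would have the lower barrier does not hold: the barrier in electronic energy above the separated molecules at ωB97M-V/def2-TZVP//B3LYP-D3(BJ)/def2-SVP in the gas phase on path 1, 5.9 kcal/mol, and that on path 2, 5.0 kcal/mol, are about the same.

Now the saddle points. The bond orders are of Wiberg's kind, in the IAO basis, at B3LYP-D3(BJ)/def2-SVP. Path 2 to start with. In the calculation, C7-C4 at the transition state of path 2, 2.42 Å, and C2-C9, 2.40 Å, are about the same. As for bond order, C7-C4 stands at 25% of its change in bond order at the transition state of path 2, and C2-C9 stands at 27% of its change in bond order. C2-C9 and C7-C4 are about equally far along at the transition state of path 2.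

Path 1 next. The optimised structure has it this way: C7-C9 at the transition state of path 1, 2.35 Å, is shorter than C2-C4, 2.53 Å. Read by bond order, C7-C9 stands at 26% of its change in bond order at the transition state of path 1, and C2-C4 stands at 24% of its change in bond order. C7-C9 and C2-C4 are about equally far along at the transition state of path 1.

Where do the two saddle points stand along their paths? The transition state is early in both paths.

Back to the gap between them: the barrier in electronic energy above the separated molecules at ωB97M-V/def2-TZVP//B3LYP-D3(BJ)/def2-SVP in the gas phase of path 2 and that of path 1 lie 0.9 kcal/mol apart, which counts as about the same. Path 2 and path 1 lie too close to name a winner.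

For the ring closure as a whole, the calculation finds that the reaction energy in electronic energy between the separate, relaxed molecules of the two sides at ωB97M-V/def2-TZVP//B3LYP-D3(BJ)/def2-SVP in the gas phase on path 1, -76.9 kcal/mol, and that on path 2, -76.2 kcal/mol, are about the same. Last, the barriers once again: the barrier in electronic energy above the separated molecules at B3LYP-D3(BJ)/def2-SVP in the gas phase on path 1, 3.2 kcal/mol, and that on path 2, 2.4 kcal/mol, are about the same.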